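`COC(=O)OC[CH:6]=[O+:1][BH3-:5]`

How does H5 get from B5 over to C6 in this adduct, and how high is the climb on the way?

Let us start with the bonds. H5-C6 has to form and B5-H5 has to break, and those are the two bonds drawn as made and lost in this step. The reaction as drawn is `COC(=O)OC[CH:6]=[O+:1][BH3-:5]>>COC(=O)OC[CH2:6][O:1][BH2:5]`. As drawn, from left to right, this step is a hydride shift from boron to carbon in the Lewis adduct of a borane and a carbonyl compound.

Take the left side atom by atom. C6 carries one hydrogen of its own, is joined to the methylene carbon of the chain that leads to the methyl carbonate group, and has a double bond to O1. O1 bears a formal positive charge and is bonded to B5. B5 bears a formal negative charge and holds three hydrogens, and H5 is one of them. Now the right side. C6 holds the former H5 as its second hydrogen, O1 and B5 both carry no formal charge, and B5 keeps two hydrogens. C6-O1 drops to a single bond. The chain with the methyl carbonate group is drawn alike on both sides.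

The drawing tells us which bonds change; the height of the path and the place of its top come from the calculation. Two conventions go with it. Throughout, unless something else is named, an energy here is an electronic energy at B3LYP-D3(BJ)/def2-SVP in the gas phase, and a barrier is counted from the minimum at the reactant end of the path. Also, by bond order is meant the Wiberg bond order in the IAO basis.

Now let us walk along the path from the reactant end, taking the top of the path as our starting question. Where does the transition state lie? The transition state lies at 12% of the stretch of the path in which the bonds change.

Look at H5 and its two partners, B5 and C6. 12% into the stretch of the path in which the bonds change, the electronic energy at B3LYP-D3(BJ)/def2-SVP in the gas phase stands at 14.6 kcal/mol above the minimum at the reactant end of the path; H5-C6 is 2.03 Å long (bond order 0.08), B5-H5 is 1.25 Å long (0.85).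

How high is the barrier? The calculation gives a barrier in electronic energy above the minimum at the reactant end of the path at B3LYP-D3(BJ)/def2-SVP in the gas phase that comes to 14.6 kcal/mol. Beside it stands a barrier in electronic energy above the minimum at the reactant end of the path at ωB97M-V/def2-TZVP//B3LYP-D3(BJ)/def2-SVP in the gas phase that comes to 12.8 kcal/mol.

How far have the two bonds to H5 come at the transition state? The two forming and breaking bonds have made 10% of their change in bond order at the transition state, on average: by that measure (under 40% early, over 60% late) it is early; where it lies on the way, in per cent of the stretch, is another measure. Along the path the bonds change in one stage.

Where do H5-C6 and B5-H5 stand past the transition state? 52% into the stretch of the path in which the bonds change, the electronic energy at B3LYP-D3(BJ)/def2-SVP in the gas phase stands at 2.1 kcal/mol below the minimum at the reactant end of the path; H5-C6 is 1.26 Å long (bond order 0.59), B5-H5 is 1.46 Å long (0.30). The point at 52% of that stretch is not the path's end: its energy stands 38.4 kcal/mol above the minimum at the product end of the path. For the step as a whole, the calculation finds a reaction energy in electronic energy between the minima at the two ends of the path at B3LYP-D3(BJ)/def2-SVP in the gas phase that comes to -40.5 kcal/mol.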